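Which bonds have to be made and broken in `C[C:1]#[N+:2][N-:7][C:9](c1ccccc1)=[CH2:6]>>C[C:1]1=[N:2][N:7]=[C:9](c2ccccc2)[CH2:6]1`?

As drawn, from left to right, this step is a 1,5-electrocyclisation of an N-vinyl nitrile imine.

Which connection between atoms is new? C1-C6 forms, joining the carbon of the triple bond to the methylene end of the chain. It is the one new bond on the product side. No connection between atoms is gone, and the step breaks no bond outright.

What becomes of the multiple bonds? On the reactant side, C1 and N2 share a triple bond and C9 and C6 a double bond. C1-N2 drops to a double bond. C9-C6 drops to a single bond. N7-C9, drawn single on the reactant side, rises to a double bond.

What are the molecules on the two sides? Each side is one molecule. The reactant is an open chain. The product is a five-membered ring of three carbons and two nitrogens, and the two nitrogens are neighbours in it.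

Where do the formal charges stand? The reactant carries a positive formal charge on N2 and a negative one on N7. The product carries none.

What sits at the reacting atoms? C1 bears a methyl group and C6 two hydrogens. A phenyl group stands on C9.

Each reaction energy is the difference between the reactant and the product, each at its lowest located minimum: what the product side has, less what the reactant side has; energies, geometries and harmonic frequencies alike come from B3LYP-D3(BJ)/def2-SVP, gas phase; the class is one in which one molecule becomes another; 298.15 K, every species an ideal gas at 1 atm.

This step's reaction energy: -41.9 kcal/mol in electronic energy, -38.2 kcal/mol in free energy; the correction is +3.7 kcal/mol.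

Of this correction +0.7 kcal/mol is zero-point energy and thermal enthalpy and +3.0 kcal/mol the entropy term.

Over 14,077 computed steps of every class in which one molecule becomes another (up to 26 non-hydrogen atoms), the middle one of the corrections is 0.0 kcal/mol; four in five stay between -1.7 kcal/mol and +2.8 kcal/mol; without a class to go by, the estimate is the electronic reaction energy itself, give or take 2.8 kcal/mol.

The 133 steps counted for this class have their median correction at +3.5 kcal/mol, and four in five of the corrections lie between +2.4 kcal/mol and +4.0 kcal/mol; the step told here stands inside that range.

With the class known, add 3.5 kcal/mol to a further step's electronic reaction energy to get the one in free energy, with a margin of 1.1 kcal/mol (how far that range reaches from its median); neither margin says how accurate a reaction energy is at this level: each measures the spread of the correction.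

On this step the coarser rule adds nothing: -41.9 kcal/mol against -38.2 kcal/mol computed, 3.7 kcal/mol apart, outside the coarser rule's margin of 2.8 kcal/mol.

With the class known, -41.9 kcal/mol plus 3.5 kcal/mol comes to -38.4 kcal/mol, which leaves 0.2 kcal/mol to the computed -38.2 kcal/mol, inside the class's margin of 1.1 kcal/mol; the nearer estimate is the class's. B3LYP-D3(BJ)/def2-SVP puts this step's electronic reaction energy too high: on the same geometries ωB97M-V/def2-TZVP gives -52.3 kcal/mol.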